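`C/[N+:9]([CH2-:1])=[CH:8]/C.C[C:2]#[C:7]Br`

Two bonds have to be made: C8-C2 forms and C1-C7 forms. Nothing is broken outright. The partners are `C/[N+:9]([CH2-:1])=[CH:8]/C` and `C[C:2]#[C:7]Br`, and the product is `C[N:9]1[CH2:1][C:7](Br)=[C:2](C)[C@@H:8]1C`.

What do the drawings show? In the ylide, N9 carries the formal positive charge and the methylene carbon C1 the negative one. C8 is drawn with a double bond to N9 and bears a methyl group. In the alkyne, C2 bears a methyl group and C7 bears the bromine. In the product N9 is joined to its neighbours by single bonds only, so C8-N9 drops to a single bond. The triple bond of the alkyne ends as the double bond of the ring, so C2-C7 drops to a double bond. The product ring is made of N9, C1, C7, C2 and C8, five atoms as drawn.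

Three things are open. Where on the path does the transition state lie? How do the two new bonds stand to each other there? How high is the climb?

Some conventions are needed for the walk. For the energies, the level is B3LYP-D3(BJ)/def2-SVP in the gas phase and the energies are given in electronic energy, unless something else is named; a barrier is counted from the complex of the two partners. For the bonds, by bond order is meant the Wiberg bond order in the IAO basis, by charge the IAO charge.

As to the outline of the route, the path has a single stage.

The top of the climb comes next, and the things to look at there are the two gaps between the partners, from C8 to C2 and from C1 to C7. The calculation finds that at 23% of the stretch of the path in which the bonds change the electronic energy at B3LYP-D3(BJ)/def2-SVP in the gas phase is 4.3 kcal/mol above the complex of the two partners, with C8-C2 at 2.66 Å (bond order 0.15), C1-C7 at 2.52 Å (0.19).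

Is this the saddle point itself? In the computed path, the transition state lies at 23% of the stretch of the path in which the bonds change. With the bond orders as the yardstick, judged by how far the bond changes have come, the transition state is early.

How do the two new bonds compare at that place? By the same yardstick, at the transition state, C1-C7 and C8-C2 are about equally far along.

How high is the climb? The path's own value is a barrier in electronic energy above the complex of the two partners at B3LYP-D3(BJ)/def2-SVP in the gas phase that comes to 4.3 kcal/mol. A single-point energy on the same geometries yields a barrier in electronic energy above the complex of the two partners at ωB97M-V/def2-TZVP//B3LYP-D3(BJ)/def2-SVP in the gas phase that comes to 6.0 kcal/mol.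

Beyond the top, the same two distances are again the thing to watch, along with the energy relative to the complex. Near the middle of the stretch, at 49% of the stretch of the path in which the bonds change the electronic energy at B3LYP-D3(BJ)/def2-SVP in the gas phase is 4.5 kcal/mol below the complex of the two partners, with C8-C2 at 2.36 Å (bond order 0.42), C1-C7 at 2.09 Å (0.55).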